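Six atoms make up the ring in which the bonds change at the saddle point of `FC(F)(F)c1cccc([C@H:9]([CH:3]=[CH2:4])[O:6][C:2](C(F)(F)F)=[NH:7])c1>>FC(F)(F)c1cccc(/[CH:9]=[CH:3]\[CH2:4][NH:7][C:2](C(F)(F)F)=[O:6])c1`: going round, C9, C3, C4, N7, C2 and O6. The step drawn here, read from left to right, is a [3,3]-sigmatropic rearrangement of an allylic imidate to an amide (the Overman type).

In the structure on the left, C9 carries a hydrogen, a phenyl group with a trifluoromethyl group in the meta position, a vinyl group made of C3 and C4, and O6. O6 links C9 to C2, and C2 carries a second trifluoromethyl group and a double bond to N7, which bears one hydrogen. C4 and N7 are the two ends of this six-atom chain, so closing it means a new bond between them. In the same step N7-C4 forms and O6-C9 breaks. Both drawn double bonds shift as well. C2-O6 rises to a double bond and N7-C2 drops to a single bond, which turns the imidate unit into an amide. C9-C3 rises to a double bond and C3-C4 drops to a single bond, which moves the alkene along the chain and leaves the phenyl group on an alkene carbon.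

The saddle point and the minima on both sides were optimised at B3LYP-D3(BJ)/def2-SVP in the gas phase; B3LYP/def2-SVP and M06-2X/6-311+G(d,p) are single points on those geometries. Here the level is B3LYP-D3(BJ)/def2-SVP in the gas phase, energies are told in electronic energy and a barrier is measured from the reactant at its lowest located minimum, save where something else is named. How high is the barrier of this step, and what does each of the other two levels do to its value?

Take first the level with the same basis set: set against B3LYP-D3(BJ)/def2-SVP, B3LYP/def2-SVP//B3LYP-D3(BJ)/def2-SVP raises the barrier, counted from the reactant at its lowest located minimum, by 4.6 kcal/mol; both barriers are in electronic energy in the gas phase. Next comes the level with another functional and another basis set: set against B3LYP-D3(BJ)/def2-SVP, M06-2X/6-311+G(d,p)//B3LYP-D3(BJ)/def2-SVP raises the barrier, counted from the reactant at its lowest located minimum, by 7.0 kcal/mol; both barriers are in electronic energy in the gas phase. As for the barriers themselves, on the geometries optimised at B3LYP-D3(BJ)/def2-SVP, the saddle point's and those of the minima on both sides, the barrier in electronic energy above the reactant at its lowest located minimum in the gas phase comes to 29.5 kcal/mol at B3LYP-D3(BJ)/def2-SVP, 34.1 kcal/mol at B3LYP/def2-SVP and 36.5 kcal/mol at M06-2X/6-311+G(d,p).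

The other open quantity is the overall change from the imidate to the amide. The calculation gives a reaction energy of -22.3 kcal/mol at B3LYP-D3(BJ)/def2-SVP in the gas phase, in electronic energy, between the reactant and the product, each at its lowest located minimum. Beside it stands a reaction energy of -18.4 kcal/mol at B3LYP/def2-SVP//B3LYP-D3(BJ)/def2-SVP in the gas phase, in electronic energy, between the reactant and the product, each at its lowest located minimum. The third value is a reaction energy of -18.4 kcal/mol at M06-2X/6-311+G(d,p)//B3LYP-D3(BJ)/def2-SVP in the gas phase, in electronic energy, between the reactant and the product, each at its lowest located minimum.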